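`CC(=O)[C:4]#[N+:7][O-:5].C/[N:1]=[CH:9]/CC(F)(F)F`

The question is which bonds this step makes and changes between its labelled atoms, and how the step stands within its class.

In the left-hand molecule, C4 carries an acetyl group and is bonded to N7, which is bonded to O5; in the right-hand molecule, N1 carries a methyl group, and C9 carries one hydrogen and a methylene group bearing the trifluoromethyl group: `CC(=O)[C:4]#[N+:7][O-:5].C/[N:1]=[CH:9]/CC(F)(F)F>>CC(=O)[C:4]1=[N:7][O:5][C@@H:9](CC(F)(F)F)[N:1]1C`. As drawn, from left to right, this step is a 1,3-dipolar cycloaddition of a nitrile oxide to an imine.

The nitrile oxide has a triple bond C4-N7, with a formal plus charge on N7 and a formal minus charge on O5. The imine has a double bond N1-C9. The product is one neutral molecule with a ring of five atoms, in the sequence C4, N7, O5, C9, N1. Two bonds form: C4-N1 joins the imine nitrogen to the nitrile oxide carbon, and O5-C9 joins the oxygen to the imine carbon. No pair of bonded atoms is parted. C4-N7 is drawn double on the product side, and N1-C9 drops to a single bond. The formal charges on N7 and O5 are gone. N1 ends with three single bonds, to C4, C9 and its methyl group. C9 has four different neighbours, namely hydrogen, O5, N1 and the methylene group, and is drawn with a defined configuration.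

The comparison is of electronic energies in the gas phase; each reaction energy is taken between the separate, relaxed molecules of the two sides; both levels are run on one set of geometries, from B3LYP-D3(BJ)/def2-SVP. This step's reaction energy reads -43.8 kcal/mol at B3LYP-D3(BJ)/def2-SVP and -47.8 kcal/mol at ωB97M-V/def2-TZVP; the shift is -4.0 kcal/mol. Among the 74 steps counted for this class, shifts run from -6.1 kcal/mol to -3.9 kcal/mol in eight cases of ten, with a median of -4.7 kcal/mol; this step, one of those counted, lies inside that span. As to a further step of the class, the class's rule gives that step's reaction energy at ωB97M-V/def2-TZVP as the one at B3LYP-D3(BJ)/def2-SVP less 4.7 kcal/mol, give or take 1.4 kcal/mol, as far as that span reaches from the median; it is the shift's spread that the margin measures: how near either level comes to the true value is another matter. Applied to this step, the rule turns -43.8 kcal/mol into -48.5 kcal/mol (less 4.7 kcal/mol); the calculation at ωB97M-V/def2-TZVP has -47.8 kcal/mol, 0.7 kcal/mol away, inside the margin.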